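`COC(=O)[CH:8]1[CH:3]=[CH:7][CH:9]=[CH:6]1>>COC(=O)[C:8]1=[CH:3][CH:7]=[CH:9][CH2:6]1`

`F[CH:8]1[CH:3]=[CH:7][CH:9]=[CH:6]1>>F[C:8]1=[CH:3][CH:7]=[CH:9][CH2:6]1`

Read from left to right, both reactions drawn here are of one class: each is a [1,5]-sigmatropic hydrogen shift.

The single change between the two structures is the group on C8: a methoxycarbonyl group in the methoxycarbonyl member, a fluorine atom in the fluoro member. Each reactant is a cyclopentadiene, a five-membered carbon ring with two double bonds. C8 is its saturated carbon, carrying the group and H8. The bond changes are the same in both members, so one list will do. H8-C8 breaks and H8-C6 forms, which puts H8 on the ring neighbour of C8. C3-C7 and C9-C6 drop to single bonds; C8-C3 and C7-C9 rise to double bonds. Note the position: the changed group sits directly on C8, a reacting atom that loses its bond to H8. Each product is again a cyclopentadiene, now with the group on C8 as a double-bonded ring carbon, and with C6 as the saturated carbon carrying two hydrogens.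

Both members' barriers are counted from the reactant at its lowest located minimum; each structure is the one optimised in the gas phase, with the solvent model added by a single-point calculation; the numbers compared are electronic energies at B3LYP-D3(BJ)/def2-SVP; which barrier is the lower is said only for gaps over 1.0 kcal/mol.

In the gas phase, the methoxycarbonyl member has a barrier of 21.2 kcal/mol and the fluoro member one of 25.5 kcal/mol: the methoxycarbonyl member has the lower barrier, by 4.3 kcal/mol.

In a conductor-like polarizable continuum model of acetonitrile one finds a barrier of 21.1 kcal/mol for the methoxycarbonyl member and of 25.5 kcal/mol for the fluoro member: the two lie 4.4 kcal/mol apart, and the methoxycarbonyl member has the lower barrier.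

The methoxycarbonyl member's barrier moves by -0.1 kcal/mol from the gas phase to the conductor-like model of acetonitrile, the fluoro member's by 0.0 kcal/mol; the gap, the fluoro member's barrier less the methoxycarbonyl member's, goes from +4.3 kcal/mol to +4.4 kcal/mol: a move of 0.1 kcal/mol.

Taking the counted pairs of the class together, 155 pairs of 114 reactions, 0.4 kcal/mol is the median size of a barrier's move and 0.2 kcal/mol that of a gap's; eight of ten gaps move by 0.6 kcal/mol or less; the order that is called in the gas phase, in 61 pairs, stands in the conductor-like model of acetonitrile in 56, is turned round in none and is too close to call in 5; this pair is among those counted.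

With a further pair of the class in view, the estimate of the gap in the conductor-like model of acetonitrile is the gap in the gas phase, to within 0.6 kcal/mol in eight cases of ten; the barriers themselves move at least twice as far: 0.4 kcal/mol in the median against 0.2 kcal/mol; how true the continuum model is lies outside these numbers.

For this pair the gap's move is 0.1 kcal/mol: within the 0.6 kcal/mol that covers eight cases of ten; the order of the two holds, with the methoxycarbonyl member the lower in the gas phase as in the conductor-like model of acetonitrile.

How often such an estimate holds was counted on some computed cases of the class; for further cases it may hold less often.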